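How far has each bond come when this step reaches its saddle point? I start from the drawing: `Fc1ccc([C:1]#[CH:8])cc1.C[B:9](Cl)[Cl:2]>>C[B:9](Cl)/[C:1](c1ccc(F)cc1)=[CH:8]\[Cl:2]`. The step drawn here, read from left to right, is a haloboration of an alkyne, boron and the halogen adding to one side over four centres. Partner A is `[CH:8]#[C:1]c1ccc(F)cc1`, which bears C1 and C8, and partner B is `C[B:9](Cl)[Cl:2]`, which bears Cl2 and B9.

Now I list what has to change. C1-B9 forms. C8-Cl2 forms. B9-Cl2 breaks. C1-C8 is drawn triple on the left and double on the right. Next, the neighbours. C1 bears the fluorophenyl ring. C8 bears one hydrogen. B9 keeps its methyl group and its second chlorine. So Cl2 ends on C8, and boron ends on C1.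

That leaves me three questions. Does the path stop at an intermediate? What lengths do the three bonds have at the top? Does the chlorine leave boron and reach C8 in one motion?

I take the path itself. In the calculation, the path runs in one stage. Its saddle point has a single imaginary frequency of 260i cm-1.

I look at the geometry there. The optimised structure has 1.74 Å for C1-B9 and 2.41 Å for C8-Cl2 and 1.96 Å for B9-Cl2 at the transition state. I need the two ends for scale. The start gives me B9-Cl2 measuring 1.77 Å at the reactant end of the path. The other end gives me C1-B9 measuring 1.57 Å at the product end of the path and C8-Cl2 measuring 1.75 Å.

Three different bonds need one common scale. I choose bond order. By bond order is meant the Wiberg bond order in the IAO basis, by charge the IAO charge, at B3LYP-D3(BJ)/def2-SVP. The bond order of C8-Cl2 at the transition state, 0.25, is smaller than that of C1-B9, 0.60. C1-B9 has made 63% of its change in bond order at the transition state, C8-Cl2 has made 25% of its change in bond order and B9-Cl2 has made 36% of its change in bond order. At the transition state, C1-B9 is further along than C8-Cl2, and at the transition state, C1-B9 is further along than B9-Cl2.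

Now the chlorine's two contacts. Along the path C8-Cl2 and B9-Cl2 change together. Where does the saddle point lie between the two ends? On average the three forming and breaking bonds stand at 41% of their change in bond order at the transition state, and the saddle point is central.

What happens to the charges on the pair that makes the new carbon-chlorine bond? I set C8 with a charge of -0.22 e at the reactant end of the path beside C8 with a charge of 0.00 e at the transition state. I do the same for the chlorine and set Cl2 with a charge of -0.07 e at the reactant end of the path beside Cl2 with a charge of -0.17 e at the transition state.

Energies come next. Unless the sentence names something else, read every energy as free energy (low modes after Grimme, 1 atm) at B3LYP-D3(BJ)/def2-TZVP on geometries from B3LYP-D3(BJ)/def2-SVP in the gas phase and every barrier as measured from the complex of the two partners. What does it cost to bend each partner into shape? The electronic distortion energy of partner B at B3LYP-D3(BJ)/def2-SVP in the gas phase, 28.3 kcal/mol, is larger than that of partner A, 16.4 kcal/mol. I also want what the two partners win back from each other. The 16.4 kcal/mol of electronic energy to distort partner A, the 28.3 kcal/mol of electronic energy to distort partner B and the electronic interaction energy of -27.9 kcal/mol between them add up to the barrier of 16.8 kcal/mol in electronic energy above the separated molecules at B3LYP-D3(BJ)/def2-SVP in the gas phase.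

How high is the climb from the complex? The calculation gives a 27.9 kcal/mol barrier above the complex of the two partners, in free energy (low modes after Grimme, 1 atm) at B3LYP-D3(BJ)/def2-TZVP//B3LYP-D3(BJ)/def2-SVP in the gas phase. Where does the step end? I close with a -4.1 kcal/mol reaction energy between the minima at the two ends of the path, in free energy (low modes after Grimme, 1 atm) at B3LYP-D3(BJ)/def2-TZVP//B3LYP-D3(BJ)/def2-SVP in the gas phase.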